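What sits around the bonds that change? The reaction is `CCOC(=O)[C:2]1=[C:5](C(F)(F)F)[N:4](C)[C:7](=[O:1])[C:9]1=O>>CCOC(=O)[C:2](/[C:5](C(F)(F)F)=[N:4]/C)=[C:9]=O.[C-:7]#[O+:1]`. The ring has five atoms. N4 carries a methyl group and is bonded to the carbonyl carbon C7, which holds O1. C9, the other neighbour of C7, is also a carbonyl carbon. C2 bears the ester group, C5 bears the trifluoromethyl group, and a ring double bond joins these two atoms.

What has to happen to this ring? N4-C7 and C7-C9 break, and C7 leaves with O1. N4-C5 rises to a double bond. C9-C2 rises to a double bond. C2-C5 drops to a single bond.

The step drawn here, read from left to right, is a loss of carbon monoxide from a pyrrole-2,3-dione to an imidoylketene.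

How hard should that be, judged from the structures alone? The forecaster reasoned that the transition state would have to cleave two strong bonds with only partial compensation from the emerging triple bond of carbon monoxide. The forecaster expected the electronic reaction energy to be moderately uphill. The forecaster judged that two ring bonds would be traded for one new bond in the ketene and a strengthened one in carbon monoxide, and that the amide delocalisation of the ring would be given up.

How high is the barrier? The level is ωB97M-V/def2-TZVP//B3LYP-D3(BJ)/def2-SVP in the gas phase and the energies are given in electronic energy, unless something else is named; a barrier is counted from the reactant at its lowest located minimum. The calculation finds a 41.1 kcal/mol barrier in electronic energy above the reactant at its lowest located minimum at ωB97M-V/def2-TZVP//B3LYP-D3(BJ)/def2-SVP in the gas phase. The blind forecast of 37.0 kcal/mol for the barrier in electronic energy above the reactant at its lowest located minimum at ωB97M-V/def2-TZVP//B3LYP-D3(BJ)/def2-SVP in the gas phase lies 4.1 kcal/mol under the calculated value.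

What happens to that figure in other kinds of energy? Zero-point energy is the vibrational energy that a molecule keeps even at absolute zero. With this term included, the saddle point stands at a 37.9 kcal/mol barrier in electronic energy with zero-point energy above the reactant at its lowest located minimum at ωB97M-V/def2-TZVP//B3LYP-D3(BJ)/def2-SVP in the gas phase. Enthalpy comes next, with a 38.5 kcal/mol barrier in enthalpy above the reactant at its lowest located minimum at ωB97M-V/def2-TZVP//B3LYP-D3(BJ)/def2-SVP in the gas phase. The harmonic free energy brings a 37.1 kcal/mol barrier in free energy (harmonic, 1 atm) above the reactant at its lowest located minimum at ωB97M-V/def2-TZVP//B3LYP-D3(BJ)/def2-SVP in the gas phase. Treating the low modes after Grimme brings a 37.3 kcal/mol barrier in free energy (low modes after Grimme, 1 atm) above the reactant at its lowest located minimum at ωB97M-V/def2-TZVP//B3LYP-D3(BJ)/def2-SVP in the gas phase. The other standard state gives a 37.1 kcal/mol barrier in free energy (harmonic, 1 M) above the reactant at its lowest located minimum at ωB97M-V/def2-TZVP//B3LYP-D3(BJ)/def2-SVP in the gas phase. With the low modes after Grimme, that standard state gives a 37.3 kcal/mol barrier in free energy (low modes after Grimme, 1 M) above the reactant at its lowest located minimum at ωB97M-V/def2-TZVP//B3LYP-D3(BJ)/def2-SVP in the gas phase.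

Where does the count start? The end of the path is a starting point of its own, with a 41.1 kcal/mol barrier in electronic energy above the minimum at the reactant end of the path at ωB97M-V/def2-TZVP//B3LYP-D3(BJ)/def2-SVP in the gas phase.

Where does the step lead? The path ends with a 21.9 kcal/mol reaction energy in electronic energy between the minima at the two ends of the path at ωB97M-V/def2-TZVP//B3LYP-D3(BJ)/def2-SVP in the gas phase. The calculation also gives a 31.2 kcal/mol reaction energy in electronic energy between the minima at the two ends of the path at B3LYP-D3(BJ)/def2-SVP in the gas phase. The products show a 24.4 kcal/mol reaction energy in electronic energy between the separate, relaxed molecules of the two sides at ωB97M-V/def2-TZVP//B3LYP-D3(BJ)/def2-SVP in the gas phase. The blind forecast of 13.0 kcal/mol for the reaction energy in electronic energy between the separate, relaxed molecules of the two sides at ωB97M-V/def2-TZVP//B3LYP-D3(BJ)/def2-SVP in the gas phase lies 11.4 kcal/mol under the calculated value.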